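What do the drawings settle before any energy is known? Both reactions start from the same dipole, `C=CC[N+:8](=[CH2:7])[O-:2]`, which has a methylene end at C7, an allyl group on N8 and an oxygen, O2. One alkene is `CN(C)C(=O)[CH:6]=[CH2:1]` and the other is `CC(C)O[CH:6]=[CH2:1]`. The two reactions as drawn are `C=CC[N+:8](=[CH2:7])[O-:2].CN(C)C(=O)[CH:6]=[CH2:1]>>C=CC[N:8]1[CH2:7][C@@H:6](C(=O)N(C)C)[CH2:1][O:2]1` and `C=CC[N+:8](=[CH2:7])[O-:2].CC(C)O[CH:6]=[CH2:1]>>C=CC[N:8]1[CH2:7][C@@H:6](OC(C)C)[CH2:1][O:2]1`. In each, C7-C6 forms and O2-C1 forms, so a five-membered ring closes, while C7-N8 and C6-C1 each drop to a single bond. One thing is changed: the group on C6, dimethylcarbamoyl in one member and isopropoxy in the other. That group therefore sits directly on an atom that gains a bond.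

What could be foreseen from this? The forecaster reasoned that the dipole could be matched by either alkene. It expected the dimethylcarbamoyl group to withdraw density from the alkene and tighten the interaction with the dipole's filled orbital. The isopropoxy group should raise the alkene's filled orbital and engage the dipole's empty orbital. The forecaster judged that this empty orbital would not be especially low. The forecaster concluded that the dimethylcarbamoyl member would have the lower barrier, and it guessed a figure for the gap.

The barriers come next. Energies are given in electronic energy at ωB97M-V/def2-TZVP//B3LYP-D3(BJ)/def2-SVP in the gas phase and a barrier is counted from the separated molecules, unless something else is named. Each member's transition state is the exo one; the endo paths are not compared here. The blind forecast that the dimethylcarbamoyl member would have the lower barrier holds: the barrier in electronic energy above the separated molecules at ωB97M-V/def2-TZVP//B3LYP-D3(BJ)/def2-SVP in the gas phase for the isopropoxy member, 18.6 kcal/mol, is higher than that for the dimethylcarbamoyl member, 10.0 kcal/mol. Now the gap itself. The blind forecast of 2.0 kcal/mol for the gap by which the dimethylcarbamoyl member would lie below the other, both barriers taken in electronic energy above the separated molecules at ωB97M-V/def2-TZVP//B3LYP-D3(BJ)/def2-SVP in the gas phase, came out 6.6 kcal/mol too small. The barrier in electronic energy above the separated molecules at ωB97M-V/def2-TZVP//B3LYP-D3(BJ)/def2-SVP in the gas phase of the isopropoxy member lies 8.6 kcal/mol above that of the dimethylcarbamoyl member. A second energy for the same geometries is at hand. The barrier in electronic energy above the separated molecules at B3LYP-D3(BJ)/def2-SVP in the gas phase for the dimethylcarbamoyl member, 4.9 kcal/mol, is lower than that for the isopropoxy member, 12.9 kcal/mol.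

What has to be known about the saddle points? The group stands on C6, and the bond forming there is C7-C6. How long is that bond in each member? In the calculation, C7-C6 at the transition state of the isopropoxy member, 2.11 Å, is shorter than that bond at the transition state of the dimethylcarbamoyl member, 2.19 Å. The other alkene carbon is C1, and the bond to ask about there is O2-C1. The optimised structures show lengths of 2.19 Å for C7-C6 and 2.08 Å for O2-C1 at the transition state of the dimethylcarbamoyl member, beside lengths of 2.11 Å for C7-C6 and 2.07 Å for O2-C1 at the transition state of the isopropoxy member. How do the two bonds compare in progress? Bond orders are Wiberg bond orders in the IAO basis, at B3LYP-D3(BJ)/def2-SVP. The two members are about the same in the O2-C1 distance, the mean share of their change in bond order that the two forming bonds have made and the synchronicity, all at the transition state. Within one structure the two forming bonds can also be set side by side. At the transition state of the dimethylcarbamoyl member, O2-C1 and C7-C6 are about equally far along.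

Where does each step end? In the computed energies, the reaction energy in electronic energy between the separate, relaxed molecules of the two sides at ωB97M-V/def2-TZVP//B3LYP-D3(BJ)/def2-SVP in the gas phase for the dimethylcarbamoyl member, -34.8 kcal/mol, is lower than that for the isopropoxy member, -32.0 kcal/mol.

Does the C7-C6 distance at the transition state go along with the barrier here?

In this pair the lower barrier in electronic energy above the separated molecules at ωB97M-V/def2-TZVP//B3LYP-D3(BJ)/def2-SVP in the gas phase goes with the longer C7-C6 distance at the transition state.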